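Student: What do these two molecules do to each other when they join, and what does that come to?

Tutor: The groups at the reacting atoms come first, and they stand in the step as drawn: `C[C:8]#[N+:9][S-:2].N#CC/[N:3]=[CH:4]/c1ccccc1>>C[C:8]1=[N:9][S:2][N:3](CC#N)[C@@H:4]1c1ccccc1`. On the left, C8 carries a methyl group. C4 carries a phenyl ring and one hydrogen, and N3 carries a cyanomethyl group, whose cyano end stands one methylene away from N3. As drawn, from left to right, this step is a 1,3-dipolar cycloaddition of a nitrile sulfide to an imine. This way round is one of two ways in which these two partners could add; calculation alone does not settle which way such partners take in an experiment.

Now each molecule in turn. In `C[C:8]#[N+:9][S-:2]` the chain runs from C8 through N9 to S2, with a triple bond between C8 and N9, a formal positive charge on N9 and a formal negative charge on S2. In `N#CC/[N:3]=[CH:4]/c1ccccc1` the reacting part is the double bond between C4 and N3. The product `C[C:8]1=[N:9][S:2][N:3](CC#N)[C@@H:4]1c1ccccc1` is a single molecule with no formal charges, built around a five-membered ring of C8, N9, S2, N3 and C4.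

Two bonds are new on the product side. C8-C4 forms, joining the carbon of the nitrile sulfide to the carbon of the imine, and S2-N3 forms, joining sulfur to the imine nitrogen. No bond is gone outright. C4-N3 drops to a single bond, and C8-N9 is drawn triple on the left and double on the right. C4 is a stereocentre in the product, drawn as one configuration.

Both reaction energies are differences between the separate, relaxed molecules of the two sides, product side less reactant side; geometries, harmonic frequencies and energies are all computed at B3LYP-D3(BJ)/def2-SVP in the gas phase; in this class two molecules become one; free energies are for ideal gases at 298.15 K, each species at 1 atm. This step's reaction energy is -22.7 kcal/mol in electronic energy and -7.0 kcal/mol in free energy: a correction of +15.7 kcal/mol. The entropy term alone comes to +13.6 kcal/mol: the product is one molecule where two moved and turned freely, and that motion is now vibration; beside the entropy term stands +2.1 kcal/mol of zero-point energy and thermal enthalpy. Class aside, over 22,021 computed steps in which two molecules become one, none larger than 28 non-hydrogen atoms, the median correction is +18.1 kcal/mol, four in five from +16.1 kcal/mol to +19.7 kcal/mol; so a step of no known class is estimated by its electronic reaction energy plus 18.1 kcal/mol, with 2.0 kcal/mol as the margin. The margin is too narrow for some kinds of joining, though, whose correction is only about 15 kcal/mol. Among 69 counted steps of this class the median correction is +17.5 kcal/mol; +15.9 kcal/mol to +18.8 kcal/mol holds four in five; this step's own correction lies under that range. The finer rule puts the reaction energy in free energy of a further step of the class at its electronic reaction energy plus 17.5 kcal/mol, margin 1.6 kcal/mol, that range's farthest reach from its median; a margin here is on the correction alone, not on the reaction energy's own accuracy. For this step the count of molecules alone leads to -4.6 kcal/mol, the calculation to -7.0 kcal/mol: a gap of 2.4 kcal/mol, outside the count's margin of 2.0 kcal/mol. With the class known, -22.7 kcal/mol plus 17.5 kcal/mol comes to -5.2 kcal/mol, which leaves 1.8 kcal/mol to the computed -7.0 kcal/mol, outside the class's margin of 1.6 kcal/mol; the nearer estimate is the class's. This step's electronic reaction energy is better taken from ωB97M-V/def2-TZVP, which on the same geometries gives -31.5 kcal/mol.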